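We start at the board with what the drawing gives us. The diene `CO[C:9]1=[CH:8][CH:1]=[CH:5]C1` is a five-membered carbon ring with a methoxy group on C9, one end of the diene chain C9, C8, C1, C5. The other end, C5, carries only a hydrogen, and a ring methylene joins the two ends. The partner is an aldehyde: `[O:4]=[CH:3]C(F)(F)F` in one member of the pair, `C[CH:3]=[O:4]` in the other. In both, C3 is the carbonyl carbon and O4 its oxygen.

C9-C3 and C5-O4 are the new bonds. C3-O4 drops to a single bond, and so do C9-C8 and C1-C5, while C8-C1 rises to a double bond. The reacting atoms form a ring of six atoms at the transition state, on the exo path in both members.

The one change sits on C3: a trifluoromethyl group in one member, a methyl group in the other. C3 gains a bond, and the varied group stands directly on it.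

From these structures the forecaster mistakenly reasoned that the methoxy group would leave C9 electron-rich at the place where the carbonyl carbon attacks, when in fact this group makes C5 the electron-rich end of the diene. It expected the methyl group to make C3 less electrophilic. It expected the trifluoromethyl group to pull electron density from C3 and to lower the carbonyl acceptor orbital. It reasoned that this activation at C3 should carry through to the barrier. The forecaster concluded that the trifluoromethyl member would have the lower barrier. It guessed a figure for the gap between the two.

Energies are given in electronic energy at ωB97M-V/def2-TZVP//B3LYP-D3(BJ)/def2-SVP in the gas phase, unless something else is named, and a barrier is counted from the separated molecules. On the two barriers, the blind forecast that the trifluoromethyl member would have the lower barrier holds: the barrier in electronic energy above the separated molecules at ωB97M-V/def2-TZVP//B3LYP-D3(BJ)/def2-SVP in the gas phase for the trifluoromethyl member, 16.4 kcal/mol, is lower than that for the methyl member, 25.7 kcal/mol. The blind forecast of 6.0 kcal/mol for the gap by which the trifluoromethyl member would lie below the other, both barriers taken in electronic energy above the separated molecules at ωB97M-V/def2-TZVP//B3LYP-D3(BJ)/def2-SVP in the gas phase, came out 3.3 kcal/mol too small. Going across the board from one member to the other, the barrier in electronic energy above the separated molecules at ωB97M-V/def2-TZVP//B3LYP-D3(BJ)/def2-SVP in the gas phase of the trifluoromethyl member lies 9.3 kcal/mol below that of the methyl member.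

Now we draw the two saddle points side by side. We ask about C9-C3, the new bond at the carbon that carries the changed group, and then about C5-O4, the new bond at the oxygen of the same carbonyl. The bond orders are of Wiberg's kind, in the IAO basis, at B3LYP-D3(BJ)/def2-SVP. For the progress of these bonds, the two members are about the same in the mean share of their change in bond order that the two forming bonds have made, the share of its change in bond order that C9-C3 has made, the share of its change in bond order that C5-O4 has made and the synchronicity, all at the transition state. Along the reaction path, the transition state is central in both members.

And where does the step end? The reaction energy in electronic energy between the separate, relaxed molecules of the two sides at ωB97M-V/def2-TZVP//B3LYP-D3(BJ)/def2-SVP in the gas phase for the methyl member, -7.5 kcal/mol, is higher than that for the trifluoromethyl member, -15.5 kcal/mol. We close on the barriers again, now with the functional of the geometries: the barrier in electronic energy above the separated molecules at B3LYP-D3(BJ)/def2-SVP in the gas phase for the methyl member, 21.8 kcal/mol, is higher than that for the trifluoromethyl member, 10.9 kcal/mol.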